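What happens to the bonds in `C[CH:8]([N:2]=[CH2:3])[CH2:4]O>>C[CH:8]=[N+:2]=[CH-:3].O[CH3:4]`, and how high is the barrier of this step?

The bonds to be made and broken are these: C4-H3 forms, while C3-H3 and C8-C4 break. The class of this step gathers steps that start from one molecule, drawn from two public data sets and recomputed at one level, in each of which, as here, a carbon-hydrogen bond forms, a carbon-carbon bond breaks, a carbon-hydrogen bond breaks and a carbon-nitrogen single bond becomes a double bond. Of a structure only the changing bonds, and which of them have an atom in common, decide on membership; 9 non-hydrogen atoms is the largest member's size.

Take the molecules in turn. The reactant, `[CH2:3]=[N:2][CH:8](C)[CH2:4]O`, is an open chain holding one nitrogen and one oxygen. C8 is its branching carbon, and it bears a hydrogen, a methyl group, N2 and C4. N2 is joined by a double bond to C3, a methylene end, and H3 is one of the two hydrogens on C3. C4 is a second methylene carbon, and it carries the hydroxyl group.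

One molecule gives two. The first product is methanol, `[CH3:4]O`, in which C4 bears the hydroxyl group, the former H3 and two further hydrogens. In the second product, `[CH-:3]=[N+:2]=[CH:8]C`, the new feature is C8-N2, which rises to a double bond. N2 now stands between two double bonds and carries a formal positive charge. C3 bears a single hydrogen and a formal negative charge, and C8 bears a hydrogen and the methyl group.

Both barriers count from the minimum at the reactant end of the path, at B3LYP-D3(BJ)/def2-SVP in the gas phase, with geometries and harmonic frequencies of that level; in this class one molecule passes through the saddle point. To the electronic barrier is added the change in zero-point energy, the energy that a molecule's vibrations keep even at absolute zero. With zero-point energy the barrier of this step reads 77.2 kcal/mol, in electronic energy 83.2 kcal/mol: they differ by the correction, -6.0 kcal/mol. 38 steps counted for the class: a median correction of -5.7 kcal/mol, four in five between -6.3 kcal/mol and -3.9 kcal/mol; this step's correction lies inside that range. Taking 5.7 kcal/mol off the electronic barrier of each of these steps gave the one with zero-point energy to within 1.8 kcal/mol in at least four cases in five: the margin to keep. Here: 77.5 kcal/mol with the median correction, 77.2 kcal/mol by the calculation: 0.3 kcal/mol apart, inside the margin.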